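In `O[CH3:6].C[CH:1](C)[CH:5]=O>>C[CH2:1]C.O=[CH:5][CH2:6]O`, a hydroxyl group sits on the reacting carbon C6 of methanol, `[CH3:6]O`, and a carbonyl oxygen sits on the reacting carbon C5 of isobutyraldehyde, `C[CH:1](C)[CH:5]=O`. The steps classed with this one are steps that start from two molecules, taken from a public data set and computed anew; they share one pattern of bonds with it: a carbon-carbon bond forms, a carbon-hydrogen bond forms, a carbon-carbon bond breaks and a carbon-hydrogen bond breaks. For the class it counts which bonds change and which of them share an atom, nothing else in the molecules; no member has more than 10 non-hydrogen atoms. In methanol, C6 bears the hydroxyl group and three hydrogens, and H6 is one of these three. Isobutyraldehyde is an aldehyde with a branched carbon next to its carbonyl group. Its aldehyde carbon C5 bears the carbonyl oxygen and one hydrogen and is bonded to C1, which bears two methyl groups and one hydrogen. The C6-H6 bond breaks and the C1-H6 bond forms, which carries H6 from C6 to C1; the C1-C5 bond breaks and the C5-C6 bond forms, which carries C5 from C1 to C6. At the saddle point C1, C5, C6 and H6 form a ring of four atoms. The products are propane, `C[CH2:1]C`, with two hydrogens on C1 beside its two methyl groups, and glycolaldehyde, `O=[CH:5][CH2:6]O`, in which the aldehyde carbon C5 is bonded to C6, the carbon that bears the hydroxyl group. Barriers from the separated molecules, in electronic energy, in the gas phase, on geometries optimised at B3LYP-D3(BJ)/def2-SVP. This step's barrier reads 82.6 kcal/mol at B3LYP/def2-SVP and 78.3 kcal/mol at B3LYP-D3(BJ)/def2-SVP, a move by -4.3 kcal/mol. Over 86 steps of the class, computed alike, that change has a median of -5.7 kcal/mol; its middle eight tenths run from -6.9 kcal/mol to -4.4 kcal/mol: this step lies over the upper end of that span. The barrier at B3LYP-D3(BJ)/def2-SVP of a next step computed alike is estimated by its barrier at B3LYP/def2-SVP with the class's median added, give or take 1.3 kcal/mol: eight of ten or more of the counted steps lay inside. Left as it stands, this step's 82.6 kcal/mol at B3LYP/def2-SVP lies 4.3 kcal/mol from its barrier at B3LYP-D3(BJ)/def2-SVP; once the median is added the distance is 1.4 kcal/mol (the sum: 76.9 kcal/mol): outside the allowance. This step is one of the 86 steps counted.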